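In the reaction `C/[N:3]=[N+:8](\C)[N-:2]C(=O)C(F)(F)F.Br[C:5]#[CH:1]>>C[N:3]1[N:8](C)[N:2](C(=O)C(F)(F)F)[CH:1]=[C:5]1Br`, the end atom N2 of a chain of three nitrogens carries a trifluoroacetyl group and the formal negative charge. The central atom N8 carries a methyl group and the formal positive charge, and the other end atom N3 carries a methyl group. In the alkyne, C5 bears the bromine and C1 the hydrogen. The bonds N2-C1 and N3-C5 form, and a five-membered ring closes. The two members differ in one group on N2: trifluoroacetyl in `C/N=[N+](\C)[N-]C(=O)C(F)(F)F`, methoxycarbonyl in `C/N=[N+](\C)[N-]C(=O)OC`. The varied group sits on an atom that gains a bond.

The forecaster pictured the negative end N2 giving electron density to the alkyne, and it reasoned that any loss of donor capacity at N2 would slow the addition. It thought the methoxy oxygen of the ester would push lone-pair density back into the carbonyl, so N2 would keep more of its charge. The trifluoromethyl group should make its carbonyl a stronger acceptor, and that carbonyl would drain the charge of N2 into itself. The dipole would then be stabilised at the outset, and the forecaster argued that bending it into the addition geometry would need more energy. The forecaster expected the methoxycarbonyl member to have the lower barrier, and it guessed a size for the gap.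

Energies are given in electronic energy at ωB97M-V/def2-TZVP//B3LYP-D3(BJ)/def2-SVP in the gas phase, unless something else is named, and a barrier is counted from the separated molecules. The blind forecast that the methoxycarbonyl member would have the lower barrier holds: the barrier in electronic energy above the separated molecules at ωB97M-V/def2-TZVP//B3LYP-D3(BJ)/def2-SVP in the gas phase for the trifluoroacetyl member, 11.9 kcal/mol, is higher than that for the methoxycarbonyl member, 10.7 kcal/mol. As for the size, the blind forecast of 2.0 kcal/mol for the gap by which the methoxycarbonyl member would lie below the other, both barriers taken in electronic energy above the separated molecules at ωB97M-V/def2-TZVP//B3LYP-D3(BJ)/def2-SVP in the gas phase, came out 0.8 kcal/mol too large, which counts as a hit. Between the two members, the barrier in electronic energy above the separated molecules at ωB97M-V/def2-TZVP//B3LYP-D3(BJ)/def2-SVP in the gas phase of the methoxycarbonyl member lies 1.2 kcal/mol below that of the trifluoroacetyl member.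

The bond to ask about next is N2-C1, which closes on the atom carrying the varied group. By bond order is meant the Wiberg bond order in the IAO basis, at B3LYP-D3(BJ)/def2-SVP. The two members are about the same in the N2-C1 distance, the share of its change in bond order that N3-C5 has made and the share of its change in bond order that N2-C1 has made, all at the transition state. The other new bond is N3-C5, at the other end of the chain. Across the two members, N3-C5 at the transition state of the methoxycarbonyl member, 2.23 Å, is longer than that bond at the transition state of the trifluoroacetyl member, 2.19 Å. Within the trifluoroacetyl member, N3-C5 at the transition state of the trifluoroacetyl member, 2.19 Å, and N2-C1, 2.17 Å, are about the same, and at the transition state of the trifluoroacetyl member, N2-C1 and N3-C5 are about equally far along. Within the methoxycarbonyl member, N3-C5 at the transition state of the methoxycarbonyl member, 2.23 Å, is longer than N2-C1, 2.18 Å, and N2-C1 and N3-C5 are about equally far along at the transition state of the methoxycarbonyl member. On the position along the path, the transition state is early in both members.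

The paths end at `CN1C(Br)=CN(C(=O)C(F)(F)F)N1C` and `COC(=O)N1C=C(Br)N(C)N1C`. For these two products, the reaction energy in electronic energy between the separate, relaxed molecules of the two sides at ωB97M-V/def2-TZVP//B3LYP-D3(BJ)/def2-SVP in the gas phase for the trifluoroacetyl member, -66.3 kcal/mol, and that for the methoxycarbonyl member, -66.9 kcal/mol, are about the same. The barrier in electronic energy above the separated molecules at B3LYP-D3(BJ)/def2-SVP in the gas phase for the trifluoroacetyl member, 5.9 kcal/mol, and that for the methoxycarbonyl member, 5.6 kcal/mol, are about the same.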